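`C[C@@H:4](c1ccc([N+](=O)[O-])cc1)[CH2:9][O:7][CH:1]=[O:8]>>C[C:4](c1ccc([N+](=O)[O-])cc1)=[CH2:9].[O:7]=[CH:1][OH:8]`

`CCO[C@H:4](C)[CH2:9][O:7][CH:1]=[O:8]>>CCO[C:4](C)=[CH2:9].[O:7]=[CH:1][OH:8]`

Read from left to right, both reactions drawn here are of one class: each is an ester pyrolysis (syn elimination of an acid from a carboxylic or carbonic ester).

The reacting core stays the same in the 4-nitrophenyl member and the ethoxy member. Each starts from a formate ester: the carbonyl carbon C1 carries a hydrogen, the carbonyl oxygen O8 and the ester oxygen O7, and O7 is tied to the methylene carbon C9. Next door to C9 stands C4, which holds a methyl group, the hydrogen H4 and one other group. In both reactions O8 picks up H4 from C4: the H4-O8 bond forms, the H4-C4 bond breaks, and the C9-O7 bond breaks. C4-C9 rises to a double bond, O7-C1 rises to a double bond, and C1-O8 drops to a single bond. At the transition state the reacting atoms C4, H4, O8, C1, O7 and C9 form a ring of six atoms.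

The one thing changed is that other group on C4. In the 4-nitrophenyl member it is a benzene ring with a nitro group opposite the point of attachment. In the ethoxy member it is an ethyl chain joined to C4 through oxygen. In both, the group sits directly on a reacting atom: C4 gives up its bond to H4 and ends up in the new double bond. Formic acid, built from C1, O7, O8 and H4, comes off in both reactions. The alkene left behind has a methylene end at C9 and, on C4, the methyl group and the 4-nitrophenyl group or the ethoxy group.

All barriers here are electronic energies from one level, B3LYP-D3(BJ)/def2-SVP; the energies in both media rest on the geometries optimised in the gas phase; a gap is called only where it is larger than 1.0 kcal/mol; the two barriers have the same kind of zero: the reactant at its lowest located minimum.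

In the gas phase, the 4-nitrophenyl member has a barrier of 45.9 kcal/mol and the ethoxy member one of 54.3 kcal/mol, a gap of 8.4 kcal/mol with the 4-nitrophenyl member as the lower.

The 4-nitrophenyl member comes to a barrier of 45.8 kcal/mol in a conductor-like polarizable continuum model of acetonitrile, the ethoxy member to one of 52.5 kcal/mol; between the two lies a gap of 6.7 kcal/mol, the 4-nitrophenyl member being the lower.

The barriers move by -0.1 kcal/mol for the 4-nitrophenyl member and by -1.8 kcal/mol for the ethoxy member between the gas phase and the conductor-like model of acetonitrile; the ethoxy member's barrier less the 4-nitrophenyl member's makes a gap of +8.4 kcal/mol before the change and of +6.7 kcal/mol after, a move of 1.7 kcal/mol.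

Taking the counted pairs of the class together, 195 pairs of 216 reactions, the median size of a barrier's move is 0.6 kcal/mol, that of a gap's move 0.6 kcal/mol; 1.4 kcal/mol or less is the move of eight gaps in ten; where the gap is called in the gas phase, in 136 pairs, the order holds in the conductor-like model of acetonitrile in 129, turns in none and is too close to call in 7; this pair is one of those counted.

Turning to a further pair of the class, take the gap in the gas phase as the estimate of the gap in the conductor-like model of acetonitrile, usually to within 1.4 kcal/mol; a barrier's own median move, 0.6 kcal/mol, does not exceed a gap's 0.6 kcal/mol; none of these numbers says how accurate the continuum model is.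

Here the gap moves by 1.7 kcal/mol, which is beyond the allowance of 1.4 kcal/mol; the order of the two holds, with the 4-nitrophenyl member the lower in the gas phase as in the conductor-like model of acetonitrile.

How often such an estimate holds was counted on some computed cases of the class; for further cases it may hold less often.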